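`C[CH2:7][NH:5][O:6][N:8]=O>>C[CH2:7][N:8]=O.[O:6]=[NH:5]` Which atom of the chain that links the ethyl group to the nitroso group is most negative at the transition state, of the three places along the path? As drawn, an ethyl group sits on an amine nitrogen, whose oxygen neighbour holds a terminal nitroso group. C7-N8 forms, C7-N5 breaks and O6-N8 breaks, which gives `C[CH2:7][N:8]=O` and `[O:6]=[NH:5]` from `C[CH2:7][NH:5][O:6][N:8]=O`. In the calculation at the product end of the path the product molecules lie side by side in one complex.

Reactant end of the path, transition state, product end: in that order, the labelled atoms' IAO charges, at B3LYP-D3(BJ)/def2-SVP, in e: C7 -0.12, -0.21, -0.15; N5 -0.22, -0.12, 0.01; O6 -0.17, -0.28, -0.16; N8 0.24, 0.20, 0.06. O6 is the bridging oxygen between the amine nitrogen and the nitroso nitrogen, and of the three places it is at the transition state that O6 is most negative: by 0.11 e against the reactant end of the path, by 0.12 e against the product end. N5 is the amine nitrogen, bonded to the methylene carbon, to one hydrogen and to the bridging oxygen; among the labelled atoms N5 has become more positive by 0.10 e on the way to the transition state, more than any other.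

Again reactant end, transition state, product end of the path: the Wiberg orders (IAO basis, at B3LYP-D3(BJ)/def2-SVP) of the bonds that change: C7-N8 0.01, 0.38, 0.99; C7-N5 0.99, 0.37, 0.00; O6-N8 1.07, 0.36, 0.11; N5-O6 0.96, 1.46, 1.99. The four reacting atoms C7, N5, O6 and N8 form a ring at the transition state, and of the bonds that form or break, O6-N8, which breaks, has come furthest at the transition state, 74% of its change in bond order, and C7-N8, which forms, least, 37%. The Wiberg orders of an atom's own changing bonds, summed at the reactant end of the path, then at the transition state, then at the product end: O6 (O6-N8 and N5-O6): 2.03, 1.82, 2.10, with its lowest value at the transition state; N5 (C7-N5 and N5-O6): 1.95, 1.83, 1.99, with its lowest value at the transition state. Where a labelled atom with two or more changing bonds is more negative at the transition state than at either end of the path, the sum of these bonds' orders is lowest at the transition state, by 0.10 or more against both ends, in 95 of every 100 such atoms in the steps computed for this set as this one was, neither lowest nor highest by that much in 5, and highest in 0; O6 belongs to the 95 with the lowest sum at the transition state. For the passage of the methylene carbon from the amine nitrogen to the nitroso nitrogen the computed path has a barrier in electronic energy above the minimum at the reactant end of the path at ωB97M-V/def2-TZVP//B3LYP-D3(BJ)/def2-SVP in the gas phase that comes to 74.7 kcal/mol.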